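In `C[Se@@:9](=[O:8])[CH2:5][CH:4](C#N)C#N>>C[Se:9][OH:8].N#C[C:4](C#N)=[CH2:5]`, the bonds to be made and broken are H4-O8, which forms, and H4-C4 and C5-Se9, which break. The step drawn here, read from left to right, is a selenoxide syn elimination. The reactant `C[Se@@:9](=[O:8])[CH2:5][CH:4](C#N)C#N` is a selenoxide: Se9 carries a methyl group, the doubly bonded oxygen O8 and the methylene carbon C5, and it is a stereocentre as drawn. C5 is joined to C4, and C4 bears H4 and two cyano groups. The reacting atoms therefore run as an open chain from O8 through Se9, C5 and C4 to H4. Two molecules stand on the right. In `C[Se:9][OH:8]`, Se9 is singly bonded to O8, and O8 bears the former H4. In `[CH2:5]=[C:4](C#N)C#N`, C4-C5 rises to a double bond, and C5 is a terminal methylene. Both barriers are electronic energies in the gas phase, counted from the reactant at its lowest located minimum, on geometries from B3LYP-D3(BJ)/def2-SVP. The barrier of this step: 6.5 kcal/mol at B3LYP-D3(BJ)/def2-SVP; 10.5 kcal/mol at ωB97M-V/def2-TZVP; the move, +4.0 kcal/mol. In its class, 151 steps computed alike, the same change comes to +7.8 kcal/mol in the median and to between +6.2 kcal/mol and +9.4 kcal/mol in eight of ten: this step lies under the lower end of that span. What carries over to a next step computed alike is the barrier at B3LYP-D3(BJ)/def2-SVP plus the class's median, with an allowance of 1.6 kcal/mol, as an estimate of the barrier at ωB97M-V/def2-TZVP: the sum lay that near in eight of ten or more of the steps counted. If nothing is added, this step's barrier at B3LYP-D3(BJ)/def2-SVP is 4.0 kcal/mol off the one at ωB97M-V/def2-TZVP; the median puts the sum at 14.3 kcal/mol, a distance of 3.8 kcal/mol: outside the allowance. This step is not among the 151 steps counted.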